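`FC(F)[C:9](=[O:5])[CH2:2][SiH3:4]`

C9 carries the carbonyl oxygen O5 and a difluoromethyl group, and its third neighbour is the methylene carbon C2. The silyl group hangs on C2, with Si4 two bonds from C9 and three from O5. The step as drawn: `FC(F)[C:9](=[O:5])[CH2:2][SiH3:4]>>FC(F)[C:9]([O:5][SiH3:4])=[CH2:2]`. As drawn, from left to right, this step is a 1,3-shift of a silyl group from carbon to oxygen. The Si4-O5 bond forms and the Si4-C2 bond breaks. C2-C9 rises to a double bond, and C9-O5 drops to a single bond.

The forecaster reasoned that the new silicon-oxygen bond would be much stronger than the lost silicon-carbon bond and that this would outweigh giving up the carbonyl for a weaker carbon-carbon double bond. The step should therefore run downhill. The difluoromethyl group was thought to make O5 a poorer partner for the incoming silicon. That group was also expected to trim the exothermicity and add to the barrier. The forecaster pictured silicon bridging C2 and O5 in the transition state. It judged that this bridging would keep the barrier up even with hydrogens alone on silicon.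

Now the height of the climb. What follows is electronic energy at ωB97M-V/def2-TZVP on geometries from B3LYP-D3(BJ)/def2-SVP in the gas phase, with each barrier counted from the reactant at its lowest located minimum, wherever nothing else is named. The step needs a barrier of 31.4 kcal/mol at ωB97M-V/def2-TZVP//B3LYP-D3(BJ)/def2-SVP in the gas phase, in electronic energy, above the reactant at its lowest located minimum. The blind forecast of 33.0 kcal/mol for the barrier in electronic energy above the reactant at its lowest located minimum at ωB97M-V/def2-TZVP//B3LYP-D3(BJ)/def2-SVP in the gas phase was 1.6 kcal/mol too high, which counts as a hit.

Next I go through the kinds of energy, starting from that bare electronic number. Zero-point energy is the vibrational energy that a molecule keeps even in its lowest state. With that term included, the step needs a barrier of 30.6 kcal/mol at ωB97M-V/def2-TZVP//B3LYP-D3(BJ)/def2-SVP in the gas phase, in electronic energy with zero-point energy, above the reactant at its lowest located minimum. Enthalpy brings a barrier of 30.2 kcal/mol at ωB97M-V/def2-TZVP//B3LYP-D3(BJ)/def2-SVP in the gas phase, in enthalpy, above the reactant at its lowest located minimum. Free energy brings a barrier of 31.2 kcal/mol at ωB97M-V/def2-TZVP//B3LYP-D3(BJ)/def2-SVP in the gas phase, in free energy (harmonic, 1 atm), above the reactant at its lowest located minimum. The treatment of low modes gives a barrier of 31.1 kcal/mol at ωB97M-V/def2-TZVP//B3LYP-D3(BJ)/def2-SVP in the gas phase, in free energy (low modes after Grimme, 1 atm), above the reactant at its lowest located minimum. For the standard state, the harmonic treatment gives a barrier of 31.2 kcal/mol at ωB97M-V/def2-TZVP//B3LYP-D3(BJ)/def2-SVP in the gas phase, in free energy (harmonic, 1 M), above the reactant at its lowest located minimum. The low-mode treatment gives a barrier of 31.1 kcal/mol at ωB97M-V/def2-TZVP//B3LYP-D3(BJ)/def2-SVP in the gas phase, in free energy (low modes after Grimme, 1 M), above the reactant at its lowest located minimum.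

Back to electronic energy for the starting point of the count. The minimum at the reactant end of the path is a starting point of its own, and it carries a barrier of 30.8 kcal/mol at ωB97M-V/def2-TZVP//B3LYP-D3(BJ)/def2-SVP in the gas phase, in electronic energy, above the minimum at the reactant end of the path.

Last, where the step leads. The step has a reaction energy of -9.6 kcal/mol at ωB97M-V/def2-TZVP//B3LYP-D3(BJ)/def2-SVP in the gas phase, in electronic energy, between the reactant and the product, each at its lowest located minimum. The blind forecast of -18.0 kcal/mol for the reaction energy in electronic energy between the reactant and the product, each at its lowest located minimum at ωB97M-V/def2-TZVP//B3LYP-D3(BJ)/def2-SVP in the gas phase was 8.4 kcal/mol too low. The path has a reaction energy of -10.2 kcal/mol at ωB97M-V/def2-TZVP//B3LYP-D3(BJ)/def2-SVP in the gas phase, in electronic energy, between the minima at the two ends of the path. The geometry level has a reaction energy of -7.3 kcal/mol at B3LYP-D3(BJ)/def2-SVP in the gas phase, in electronic energy, between the minima at the two ends of the path.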